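`C/[N:3]=[C:2](\c1ccc(Br)cc1)[O:6][c:1]1ccccc1`

Bonds to track: C1-N3 and C1-O6, in `C/[N:3]=[C:2](\c1ccc(Br)cc1)[O:6][c:1]1ccccc1>>C[N:3]([C:2](c1ccc(Br)cc1)=[O:6])[c:1]1ccccc1`. As drawn, from left to right, this step is a Chapman rearrangement.

C1-N3 forms and C1-O6 breaks, which gives one new bond and one lost one, both at C1. The left side is a single neutral molecule, an aryl imidate. The right side is a single neutral molecule too, a tertiary amide built from the same atoms. C1 is the ipso carbon of a phenyl ring that has no other substituent. Its partner on the left is O6, and its partner on the right is N3.

Next, the atoms that C1 leaves and finds. O6 is the single-bonded imidate oxygen on the left and the carbonyl oxygen on the right: O6-C2 rises to a double bond. N3 is the imine nitrogen on the left and the amide nitrogen on the right: C2-N3 drops to a single bond. N3 carries a methyl group. C2 carries a para-bromophenyl group, with the bromine opposite the ring carbon bonded to C2. C2 is the imidate carbon on the left and the carbonyl carbon on the right. Note for later: the phenyl ring counts as one unit here, and C1 is the one ring atom whose bonds to the outside change.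

Energies, geometries and harmonic frequencies alike come from B3LYP-D3(BJ)/def2-SVP, gas phase; both reaction energies are taken between the reactant and the product, each at its lowest located minimum, the reactant side's energy being taken off the product side's; throughout this class one molecule becomes another; 298.15 K, every species an ideal gas at 1 atm. For this step the calculation gives a reaction energy of -22.4 kcal/mol in electronic energy and of -21.6 kcal/mol in free energy: its correction is +0.8 kcal/mol. +0.2 kcal/mol is the entropy term by itself: with the count of molecules unchanged, translation carries over and rotation nearly so; the remaining +0.6 kcal/mol of the correction comes from zero-point energy and thermal enthalpy. Class aside, over 14,077 computed steps in which one molecule becomes another, none larger than 26 non-hydrogen atoms, the correction has a median of 0.0 kcal/mol, and four in five lie between -1.7 kcal/mol and +2.8 kcal/mol; where no class is known, nothing is added to the electronic reaction energy; keep a margin of 2.8 kcal/mol. Within the class, over 151 counted steps, the correction has its median at +1.0 kcal/mol; +0.4 kcal/mol to +1.9 kcal/mol holds four of five; the step told here stands inside that range. The reaction energy in free energy of a further step of this class is estimated by its electronic reaction energy plus 1.0 kcal/mol, the margin being 0.9 kcal/mol (how far that range reaches from its median); such a margin covers the correction alone and says nothing of how accurate either reaction energy is. This step by the coarser rule: -22.4 kcal/mol unchanged, against -21.6 kcal/mol from the calculation, a gap of 0.8 kcal/mol, inside that rule's margin of 2.8 kcal/mol. The class's rule on this step: -22.4 kcal/mol plus 1.0 kcal/mol gives -21.4 kcal/mol, 0.2 kcal/mol from the computed -21.6 kcal/mol, inside the class's margin of 0.9 kcal/mol; of the two the class's rule lands nearer.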